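The bonds to be made in `Br[C:8]([CH:9]=[CH2:7])=[CH2:3].CC(=O)OC[CH:4]=[O:2]>>CC(=O)OC[C@@H:4]1[CH2:3][C:8](Br)=[CH:9][CH2:7][O:2]1` are C3-C4 and C7-O2. C3 is one methylene end of the diene and C4 is the carbonyl carbon of the aldehyde. C7 is the other methylene end of the diene and O2 is the carbonyl oxygen. No bond has to be broken outright, yet three double bonds give up their second bond. C3-C8 drops to a single bond, C9-C7 drops to a single bond, and C4-O2 drops to a single bond. C8-C9, single in the diene, rises to a double bond.

What ring comes of these changes? The two new bonds tie both ends of the diene to the carbonyl group of the aldehyde. The product `CC(=O)OC[C@@H:4]1[CH2:3][C:8](Br)=[CH:9][CH2:7][O:2]1` has a six-membered ring that runs through C3, C4, O2, C7, C9 and C8, with five carbons and one oxygen. At the transition state, too, the reacting atoms form a ring of six atoms. All six members share these bond changes and this ring. All six also share the aldehyde `CC(=O)OC[CH:4]=[O:2]`, with its acetoxymethyl group on C4.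

What differs from member to member? One group does, the group on C8. C8 is an inner carbon of the diene, bonded to C3 and to C9, and no new bond forms at it. The group stays on C8 through the reaction and ends up on a ring carbon of the product, at one end of the ring double bond. Three members carry a halogen there: the bromo diene `C=CC(=C)Br`, the fluoro diene `C=CC(=C)F` and the chloro diene `C=CC(=C)Cl`. Two attach their group through carbon: the methyl diene `C=CC(=C)C` and the formyl diene `C=CC(=C)C=O`, whose carbonyl group stands outside the reacting atoms. The methoxy diene `C=CC(=C)OC` attaches its group through oxygen.

The drawings leave three things open. How high is the barrier in each member? How far has each new bond come at the transition state? And which quantity goes along with the barrier from member to member?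

The barriers come first. Energies are given in electronic energy at ωB97M-V/def2-TZVP//B3LYP-D3(BJ)/def2-SVP in the gas phase and a barrier is counted from the separated molecules, unless something else is named. Each member's transition state is the exo one; the endo paths are not compared here. Taking the bromo and formyl dienes side by side, the barrier in electronic energy above the separated molecules at ωB97M-V/def2-TZVP//B3LYP-D3(BJ)/def2-SVP in the gas phase for the bromo member, 24.6 kcal/mol, and that for the formyl member, 24.5 kcal/mol, are about the same. The fluoro and methyl dienes make the next pair: the barrier in electronic energy above the separated molecules at ωB97M-V/def2-TZVP//B3LYP-D3(BJ)/def2-SVP in the gas phase for the fluoro member, 24.3 kcal/mol, and that for the methyl member, 25.1 kcal/mol, are about the same. The methoxy and chloro dienes form a third pair, and here the barrier in electronic energy above the separated molecules at ωB97M-V/def2-TZVP//B3LYP-D3(BJ)/def2-SVP in the gas phase for the methoxy member, 23.0 kcal/mol, and that for the chloro member, 23.7 kcal/mol, are about the same. Over all six members the calculation finds a range of 2.1 kcal/mol between the lowest and the highest value of the barrier in electronic energy above the separated molecules at ωB97M-V/def2-TZVP//B3LYP-D3(BJ)/def2-SVP in the gas phase in the series.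

Which reaction energy belongs to each member? The bromo diene comes with a reaction energy for the bromo member of -29.3 kcal/mol in electronic energy between the separate, relaxed molecules of the two sides at ωB97M-V/def2-TZVP//B3LYP-D3(BJ)/def2-SVP in the gas phase. Beside it stands a reaction energy for the formyl member of -32.8 kcal/mol in electronic energy between the separate, relaxed molecules of the two sides at ωB97M-V/def2-TZVP//B3LYP-D3(BJ)/def2-SVP in the gas phase. The fluoro diene has a reaction energy for the fluoro member of -27.7 kcal/mol in electronic energy between the separate, relaxed molecules of the two sides at ωB97M-V/def2-TZVP//B3LYP-D3(BJ)/def2-SVP in the gas phase. The methyl diene carries a reaction energy for the methyl member of -28.5 kcal/mol in electronic energy between the separate, relaxed molecules of the two sides at ωB97M-V/def2-TZVP//B3LYP-D3(BJ)/def2-SVP in the gas phase. Next comes a reaction energy for the methoxy member of -28.3 kcal/mol in electronic energy between the separate, relaxed molecules of the two sides at ωB97M-V/def2-TZVP//B3LYP-D3(BJ)/def2-SVP in the gas phase. For the chloro diene the calculation has a reaction energy for the chloro member of -29.0 kcal/mol in electronic energy between the separate, relaxed molecules of the two sides at ωB97M-V/def2-TZVP//B3LYP-D3(BJ)/def2-SVP in the gas phase. Across the series the barrier in electronic energy above the separated molecules at ωB97M-V/def2-TZVP//B3LYP-D3(BJ)/def2-SVP in the gas phase shows no usable straight-line relation with the reaction energy in electronic energy between the separate, relaxed molecules of the two sides at ωB97M-V/def2-TZVP//B3LYP-D3(BJ)/def2-SVP in the gas phase.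

How far has each new bond come at the transition state? The bond orders are of Wiberg's kind, in the IAO basis, at B3LYP-D3(BJ)/def2-SVP. Take the carbon-oxygen bond that closes the ring: in rising order of the share of its change in bond order that C7-O2 has made at the transition state: the methoxy member, 25%; the methyl member, 33%, and the chloro member, 34%, and the bromo member, 35%, and the fluoro member, 35%, and the formyl member, 35%, about the same. Among the halogen dienes, C3-C4 has covered 46% of the way to its product bond order at the transition state of the bromo member, C3-C4 has covered 47% of the way to its product bond order at the transition state of the fluoro member, and C3-C4 has covered 50% of the way to its product bond order at the transition state of the chloro member. Where carbon is attached to C8, C3-C4 has covered 46% of the way to its product bond order at the transition state of the methyl member, and C3-C4 has covered 43% of the way to its product bond order at the transition state of the formyl member. With oxygen attached there, C3-C4 has covered 57% of the way to its product bond order at the transition state of the methoxy member. Now set the two new bonds of one member against each other: at the transition state of the methoxy member, C3-C4 is further along than C7-O2, and at the transition state of the chloro member, C7-O2 is less advanced than C3-C4.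

Where on the path from the reactants to the product does each transition state stand? For the three halogen dienes, the transition state of the bromo member is central, the transition state of the fluoro member is central, and the transition state of the chloro member is central. For the two dienes with carbon on C8, the transition state of the methyl member is early, and the transition state of the formyl member is early. The remaining diene has its own answer: the transition state of the methoxy member is central.

One quantity remains, a distance. How long is C3-C4 at the transition state in each member? In rising order of the length of C3-C4 at the transition state: the methoxy member, 1.90 Å; the chloro member, 2.00 Å; the methyl member, 2.06 Å, and the fluoro member, 2.07 Å, and the bromo member, 2.08 Å, and the formyl member, 2.09 Å, about the same. Does this distance go along with the barrier?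

Among the six members, in every pair that differs in both, the lower barrier in electronic energy above the separated molecules at ωB97M-V/def2-TZVP//B3LYP-D3(BJ)/def2-SVP in the gas phase goes with the shorter C3-C4 distance at the transition state.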